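`CC(=O)/[CH:5]=[CH:4]/[CH:3]=[CH2:6].c1coc(C[CH:1]=[O:7])c1`

The question is how the barrier of one cycloaddition responds when the group on the aldehyde partner is varied, and which other computed quantities vary from member to member.

All four members share the diene `CC(=O)/[CH:5]=[CH:4]/[CH:3]=[CH2:6]`: C5 carries the acetyl group, C6 is a methylene end, and C3 and C4 lie between them. The second partner is an aldehyde, with C1 as its carbonyl carbon and O7 as its oxygen, as in `c1coc(C[CH:1]=[O:7])c1`; the other three are `FC(F)C[CH:1]=[O:7]`, `FC[CH:1]=[O:7]` and `c1coc(C[CH:1]=[O:7])n1`. In each of them C1 is joined to a methylene carbon, and that carbon bears the varied group. The varied group stands on no reacting atom; one methylene carbon separates it from C1.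

As drawn, the members fall into two pairs. The 2-furyl and oxazol-2-yl members put a five-membered ring on that methylene carbon, joined through a ring carbon next to the ring oxygen; in the oxazol-2-yl member the same carbon is also bonded to the ring nitrogen. The fluoro member puts one fluorine there, and the difluoromethyl member puts a second carbon there that holds two fluorines.

The reaction of the 2-furyl member is drawn as `CC(=O)/[CH:5]=[CH:4]/[CH:3]=[CH2:6].c1coc(C[CH:1]=[O:7])c1>>CC(=O)[C@H:5]1[CH:4]=[CH:3][CH2:6][C@H:1](Cc2ccco2)[O:7]1`. In every member two bonds form, C6-C1 and C5-O7, and a ring of six atoms closes. C1-O7 drops to a single bond, C4-C5 drops to a single bond, C6-C3 drops to a single bond, and C3-C4 rises to a double bond.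

The forecaster reasoned that a more electrophilic C1 would mean a lower barrier. The forecaster expected that the fluoro member would have the lowest barrier, because its fluorine should pull hardest on C1. The forecaster expected that the difluoromethyl member would come second, since its two fluorines would act one bond further out. The oxazole ring was thought to withdraw density through the methylene, so the oxazol-2-yl member should come third. The furan ring was mistakenly thought to push density toward C1 (through the methylene it is weakly withdrawing), and the forecaster expected that the 2-furyl member would have the highest barrier.

Now the computed energies. For all that comes next, unless the sentence names something else, read every energy as electronic energy at ωB97M-V/def2-TZVP on geometries from B3LYP-D3(BJ)/def2-SVP in the gas phase and every barrier as measured from the separated molecules. Each member's transition state is the exo one; the endo paths are not compared here. The blind forecast that the barriers would rise in the order the fluoro member, the difluoromethyl member, the oxazol-2-yl member and the 2-furyl member does not hold: in rising order of the barrier in electronic energy above the separated molecules at ωB97M-V/def2-TZVP//B3LYP-D3(BJ)/def2-SVP in the gas phase: the oxazol-2-yl member, 22.7 kcal/mol; the 2-furyl member, 24.2 kcal/mol, and the fluoro member, 24.2 kcal/mol, and the difluoromethyl member, 24.9 kcal/mol, about the same. The four members cover a range of 2.2 kcal/mol between the lowest and the highest value of the barrier in electronic energy above the separated molecules at ωB97M-V/def2-TZVP//B3LYP-D3(BJ)/def2-SVP in the gas phase in the series.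

The next quantity to set beside these barriers is the reaction energy. In rising order of the reaction energy in electronic energy between the separate, relaxed molecules of the two sides at ωB97M-V/def2-TZVP//B3LYP-D3(BJ)/def2-SVP in the gas phase: the fluoro member, -28.0 kcal/mol, and the oxazol-2-yl member, -27.6 kcal/mol, about the same; the 2-furyl member, -26.5 kcal/mol, and the difluoromethyl member, -26.4 kcal/mol, about the same.

Then comes the progress of the bonds at the saddle point, and for this the bond orders are of Wiberg's kind, in the IAO basis, at B3LYP-D3(BJ)/def2-SVP. The transition state is central in all four members. How far have the two forming bonds come in each member? The two forming bonds have made 43% of their change in bond order on average at the transition state of the 2-furyl member, and the two forming bonds have made 43% of their change in bond order on average at the transition state of the oxazol-2-yl member. The two forming bonds have made 42% of their change in bond order on average at the transition state of the difluoromethyl member, and the two forming bonds have made 41% of their change in bond order on average at the transition state of the fluoro member.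

How evenly do the two forming bonds change? The calculation assigns a synchronicity of 0.81 at the transition state of the 2-furyl member and a synchronicity of 0.78 at the transition state of the oxazol-2-yl member. It assigns a synchronicity of 0.77 at the transition state of the difluoromethyl member and a synchronicity of 0.76 at the transition state of the fluoro member.

What do the forming bonds measure at these saddle points? The optimised structures have lengths of 2.00 Å for C6-C1 and 2.07 Å for C5-O7 at the transition state of the 2-furyl member and lengths of 1.98 Å for C6-C1 and 2.10 Å for C5-O7 at the transition state of the oxazol-2-yl member. The pair with fluorine has lengths of 1.98 Å for C6-C1 and 2.10 Å for C5-O7 at the transition state of the difluoromethyl member and lengths of 1.97 Å for C6-C1 and 2.13 Å for C5-O7 at the transition state of the fluoro member. C6-C1 is further along than C5-O7 at the transition state of the difluoromethyl member, and at the transition state of the fluoro member, C6-C1 is further along than C5-O7. In the member with the oxazole ring, the calculation has the same picture: C6-C1 is further along than C5-O7 at the transition state of the oxazol-2-yl member.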